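`C[c:3]1[c:8](N)[n:6][nH][c:7]1O`

The bonds to make and break run among C3, C7, C8 and N6: `C[c:3]1[c:8](N)[n:6][nH][c:7]1O>>C[C:3]1=[C:8](N)[N:6]2N[C:7]21O`. What changes in this step is this: a carbon-nitrogen bond forms, an aromatic carbon-carbon bond becomes a double bond, an aromatic carbon-carbon bond becomes a single bond, two aromatic carbon-nitrogen bonds become single bonds and an aromatic nitrogen-nitrogen bond becomes a single bond; the class of this step holds steps that start from one molecule, taken from two public data sets and computed anew, that share one pattern of such changes with it. In the steps of one class the same bonds change and the same ones share an atom; the members have at most 10 non-hydrogen atoms.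

One bond has to be made, C7-N6, and it joins two atoms of one ring that are not neighbours. The starting material is a pyrazole with a substituent on each of its three ring carbons: C3 carries the methyl group, C8 the amino group and C7 the hydroxyl group. N6 carries no hydrogen and is bonded to C8 and to the second ring nitrogen. That second nitrogen carries the one hydrogen on the ring and is bonded to C7, which places it between N6 and C7 on the short side of the ring, with C3 and C8 on the long side. C7-N6 forms across the ring. C7-C3 drops to a single bond, C8-N6 drops to a single bond, and C8-C3 rises to a double bond. The product is an isomer of the reactant with two fused rings sharing the new C7-N6 bond: a three-membered ring of C7, N6 and the second nitrogen, and a four-membered ring of C7, C3, C8 and N6. C7 now bears the hydroxyl group, both nitrogens and C3, while the double bond has the methyl group at C3 and the amino group at C8.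

The geometries come from B3LYP-D3(BJ)/def2-SVP; the barriers, electronic energies in the gas phase, count from the minimum at the reactant end of the path. This step's barrier is 82.5 kcal/mol at M06-2X/def2-TZVP and 81.0 kcal/mol at ωB97M-V/def2-TZVP: it moves by -1.5 kcal/mol. Of its class 55 steps are computed alike: for them that move has a median of -2.1 kcal/mol, and eight of ten lie between -2.4 kcal/mol and -1.7 kcal/mol: this step lies over the upper end of that span. To estimate the barrier at ωB97M-V/def2-TZVP of a next step computed alike, take its barrier at M06-2X/def2-TZVP, add the median of the class and keep 0.4 kcal/mol as allowance; eight of ten or more of the counted steps lay inside. This step itself: 82.5 kcal/mol at M06-2X/def2-TZVP against 81.0 kcal/mol at ωB97M-V/def2-TZVP, 1.5 kcal/mol apart; with the median added 80.4 kcal/mol, 0.6 kcal/mol apart: outside the allowance. This step is one of the 55 steps counted.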